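`C[C:2](C)=[CH:5]N.C[C:1](N)=[O:6]`

The ring of atoms in which the bonds change has four members at the saddle point, C1, C5, C2 and O6, and the reaction as drawn is `C[C:2](C)=[CH:5]N.C[C:1](N)=[O:6]>>C[C@@:1]1(N)[O:6][C:2](C)(C)[C@@H:5]1N`.

A carbon-carbon bond forms, a carbon-oxygen bond forms, a carbon-carbon double bond becomes a single bond and a carbon-oxygen double bond becomes a single bond: this pattern the step shares with the other members of its class, steps that start from two molecules, all from a public data set, all recomputed at one level. Membership goes by the changing bonds and by which of them share an atom, not by what else the molecules bear; the largest member has 10 non-hydrogen atoms.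

One molecule, `C[C:2](C)=[CH:5]N`, is an enamine. C2 bears two methyl groups, C5 bears a hydrogen and an amino group, and a double bond joins the two. The other molecule, `C[C:1](N)=[O:6]`, is acetamide. C1 bears a methyl group and an amino group and has a double bond to O6, which bears nothing else.

C1-C5 forms, joining the amide carbon to the amino-bearing carbon of the enamine. O6-C2 forms, joining the carbonyl oxygen to the dimethyl carbon. C2-C5 drops to a single bond, and C1-O6 drops to a single bond.

The product is an oxetane, with O6 between C1 and C2. C1 now bears a methyl group, an amino group, O6 and C5; C2 bears two methyl groups, O6 and C5; C5 bears an amino group, a hydrogen, C1 and C2. C1 and C5 are drawn as stereocentres.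

Measured from the separated molecules, the two barriers share one level, B3LYP-D3(BJ)/def2-SVP in the gas phase, which also gave geometries and harmonic frequencies; in this class two molecules meet at the saddle point. At absolute zero the vibrations still hold energy, the zero-point energy; its change up to the saddle point corrects the electronic barrier. In electronic energy the barrier is 56.7 kcal/mol, with zero-point energy 57.4 kcal/mol: this step's correction comes to +0.7 kcal/mol. +1.0 kcal/mol is the median correction over 181 of the class's steps, and +0.1 kcal/mol to +2.0 kcal/mol holds four in five of them; the step told here lies inside that range. A margin of 1.0 kcal/mol around the electronic barrier plus 1.0 kcal/mol took in at least four in five of these steps: keep it for a further step. For this step the sum is 57.7 kcal/mol, the computed barrier 57.4 kcal/mol: a gap of 0.3 kcal/mol, inside the margin.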